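Student: What has to happen between `[CH-]=[NH2+]` and `CCC(O)NC` to give `CNC=O` and `CCCN`, and how high is the climb?

Tutor: Look at the drawn structures and at what sits on each reacting atom. In `[CH-:7]=[NH2+:9]`, C7 carries a formal negative charge and one hydrogen, and it is drawn with a double bond to N9, which carries the positive charge. In `CN[CH:3]([OH:5])[CH2:2]C`, C3 bears three groups besides its hydrogen: the hydroxyl group made of O5 and H5, a methylamino group, and the ethyl group attached through C2. Compare that with the products. C7-H5 forms and C7-C2 forms, so C7 takes up both the hydroxyl hydrogen and the ethyl group. H5-O5 breaks and C2-C3 breaks. C3-O5 rises to a double bond, and C7-N9 drops to a single bond. At the transition state the reacting atoms C7, C2, C3, O5 and H5 form a ring of five atoms.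

What would one expect from the structures alone? The forecaster reasoned, mistakenly, that the amino group on C3 and the developing carbonyl would stabilise the electron density left on C3 (the nitrogen and oxygen are lone-pair donors, which stabilise an electron-poor carbon). It therefore expected the cleavage of C2-C3 to be assisted and to be further along than the making of C7-C2 at the saddle point. It pictured the breaking bond as stretched, and it expected the new bond to C7 to be the longer of the two. The forecaster thought the driving force large, but it argued that asking one carbon to take both an ethyl carbon and a proton within the ring should cost a real barrier.

The saddle point and the energies are the RGD1 data set's: electronic energies at B3LYP-D3/TZVP in the gas phase, each side as the set optimised it, each molecule on its own. The set assigned the saddle point to this reaction with a trained classifier and reports no path followed from it at a DFT level. Bond orders (Wiberg, IAO basis) and IAO charges are ours, at B3LYP-D3(BJ)/def2-SVP on the set's geometries.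

Now the geometry of the ring. The optimised saddle point has 1.11 Å for C7-H5 and 2.44 Å for C7-C2 and 1.67 Å for H5-O5 and 1.93 Å for C2-C3 at the transition state. On the forming carbon-carbon contact: the forecast of 2.30 Å for C7-C2 is 0.14 Å shorter than the calculated value and counts as a hit. For the breaking one, the forecast of 2.15 Å for C2-C3 is 0.22 Å longer than the calculated value.

How far has each bond come? For the hydrogen, C7-H5 has made 85% of its change in bond order, and H5-O5 has made 86% of its change in bond order. For the ethyl group, C7-C2 has made 23% of its change in bond order, and C2-C3 has made 40% of its change in bond order. Setting the hydrogen beside the carbon skeleton, at the transition state, C7-C2 is less advanced than C7-H5, and H5-O5 is further along than C2-C3 at the transition state. The blind forecast that C2-C3 would be further along than C7-C2 at the transition state has the numbers leaning in its favour: they put C2-C3 ahead, though not by enough on every measure for a firm call. As a whole, the transition state is central.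

That brings us to your second question. The calculation finds a barrier above the separate reactants that comes to 28.8 kcal/mol. Concerning that height, the blind forecast of 32.0 kcal/mol for the barrier lies 3.2 kcal/mol over the calculated value. Comparing the two sides gives a -61.0 kcal/mol reaction energy. The way back has a reverse barrier above the separate products that comes to 89.9 kcal/mol.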